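`Cl/[CH:8]=[CH:7]/[CH:3]=[CH2:6].CO/[CH:5]=[CH:2]/C#N`

Let us begin with what is drawn on the board. Chlorine sits on C8, one end of the four-carbon chain C8, C7, C3, C6, and the other end, C6, is a methylene end. On the second molecule the methoxy group sits on C5 and the cyano group on C2, the two carbons of one double bond. Here is the step: `Cl/[CH:8]=[CH:7]/[CH:3]=[CH2:6].CO/[CH:5]=[CH:2]/C#N>>CO[C@@H:5]1[C@@H:8](Cl)[CH:7]=[CH:3][CH2:6][C@H:2]1C#N`. As drawn, from left to right, this step is a Diels-Alder reaction.

We can read the changes straight off the drawing. Two bonds form, C6-C2 and C8-C5, and a ring of six atoms closes. C3-C7 gains double-bond character, while C6-C3, C7-C8 and C2-C5 each drop to a single bond.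

How high should the climb be from the structures alone? The forecaster reasoned that the cyano group should lower the barrier and that the methoxy group on the same alkene should partly cancel that help. The forecaster judged that the chlorine would neither speed nor hinder the step. It expected the substituents on C5, C2 and C8 to push the barrier a little above that of an activated alkene. The forecaster reasoned that trading two pi bonds for two sigma bonds should release much energy. It expected the neighbouring chlorine, methoxy and cyano groups and their lost conjugation to trim that release somewhat.

Now for the energies: here the level is ωB97M-V/def2-TZVP//B3LYP-D3(BJ)/def2-SVP in the gas phase, energies are told in electronic energy and a barrier is measured from the separated molecules, save where something else is named. The endo transition state carries a 24.6 kcal/mol barrier in electronic energy above the separated molecules at ωB97M-V/def2-TZVP//B3LYP-D3(BJ)/def2-SVP in the gas phase. The blind forecast of 24.0 kcal/mol for the barrier in electronic energy above the separated molecules at ωB97M-V/def2-TZVP//B3LYP-D3(BJ)/def2-SVP in the gas phase lies 0.6 kcal/mol under the calculated value and counts as a hit.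

Let us walk through the kinds of energy. Zero-point energy brings us to a 25.7 kcal/mol barrier in electronic energy with zero-point energy above the separated molecules at ωB97M-V/def2-TZVP//B3LYP-D3(BJ)/def2-SVP in the gas phase. Enthalpy gives a 25.0 kcal/mol barrier in enthalpy above the separated molecules at ωB97M-V/def2-TZVP//B3LYP-D3(BJ)/def2-SVP in the gas phase. The free energy of activation is the gap in Gibbs energy between the saddle point and its starting state, with the thermal terms included. Here we write down a 38.8 kcal/mol barrier in free energy (harmonic, 1 atm) above the separated molecules at ωB97M-V/def2-TZVP//B3LYP-D3(BJ)/def2-SVP in the gas phase. Grimme's treatment of the low modes gives a 39.4 kcal/mol barrier in free energy (low modes after Grimme, 1 atm) above the separated molecules at ωB97M-V/def2-TZVP//B3LYP-D3(BJ)/def2-SVP in the gas phase. A different standard state brings a 36.9 kcal/mol barrier in free energy (harmonic, 1 M) above the separated molecules at ωB97M-V/def2-TZVP//B3LYP-D3(BJ)/def2-SVP in the gas phase, and with Grimme's low modes a 37.5 kcal/mol barrier in free energy (low modes after Grimme, 1 M) above the separated molecules at ωB97M-V/def2-TZVP//B3LYP-D3(BJ)/def2-SVP in the gas phase.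

Up to here every count starts from the separated molecules. The two partners also form a complex, the minimum at the reactant end of the path, and that gives us a second zero. Taking it, we get a 26.0 kcal/mol barrier in electronic energy above the complex of the two partners at ωB97M-V/def2-TZVP//B3LYP-D3(BJ)/def2-SVP in the gas phase. On the free-energy side comes a 30.7 kcal/mol barrier in free energy (harmonic, 1 atm) above the complex of the two partners at ωB97M-V/def2-TZVP//B3LYP-D3(BJ)/def2-SVP in the gas phase. Grimme's low modes give a 29.3 kcal/mol barrier in free energy (low modes after Grimme, 1 atm) above the complex of the two partners at ωB97M-V/def2-TZVP//B3LYP-D3(BJ)/def2-SVP in the gas phase.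

Where does the step lead? The calculation shows a -40.9 kcal/mol reaction energy in electronic energy between the separate, relaxed molecules of the two sides at ωB97M-V/def2-TZVP//B3LYP-D3(BJ)/def2-SVP in the gas phase. The blind forecast of -36.0 kcal/mol for the reaction energy in electronic energy between the separate, relaxed molecules of the two sides at ωB97M-V/def2-TZVP//B3LYP-D3(BJ)/def2-SVP in the gas phase lies 4.9 kcal/mol over the calculated value. The path ends with a -37.4 kcal/mol reaction energy in electronic energy between the minima at the two ends of the path at ωB97M-V/def2-TZVP//B3LYP-D3(BJ)/def2-SVP in the gas phase. The geometry search has a -33.6 kcal/mol reaction energy in electronic energy between the minima at the two ends of the path at B3LYP-D3(BJ)/def2-SVP in the gas phase.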